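`C[C:4](O[CH:8]=[O:9])=[C:3](C)C`

Let us write the bonds on the board to begin with. Two new bonds are needed: C4-C8 forms and C3-O9 forms. The double bond C4-C3 drops to a single bond, and the double bond C8-O9 drops to a single bond as well. Those are the four changes, and the four atoms C4, C3, O9 and C8 close a ring of four atoms at the transition state.

Now the structures. Our reactant is `C[C:4](O[CH:8]=[O:9])=[C:3](C)C`. C4 and C3 are the two carbons of the alkene; C3 carries two methyl groups, C4 carries one methyl group and the oxygen of the formate group. That same oxygen is bonded to C8, the formyl carbon, and C8 is doubly bonded to O9. So C4 and C8 are already linked through one oxygen atom, and a bond between them closes a ring of three atoms. The product is `C[C:4]12O[CH:8]1[O:9][C:3]2(C)C`: a three-membered ring of C4, the ester oxygen and C8, sharing its C4-C8 edge with a four-membered ring of C4, C8, O9 and C3.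

What do we want to know? How high is the climb? Where on the path does the transition state lie? And how far has each of the two new bonds come at the points we look at?

We need two conventions. For the energies, barriers are counted from the minimum at the reactant end of the path; unless something else is named they are given in electronic energy, in the gas phase, at B3LYP-D3(BJ)/def2-SVP. For the bonds, by bond order is meant the Wiberg bond order in the IAO basis, by charge the IAO charge.

We walk in from the reactant end and stop at a point on the way up. What we look at there is the distance between C4 and C8, the distance between C3 and O9, and the energy. The calculation gives that at 27% of the stretch of the path in which the bonds change the electronic energy at B3LYP-D3(BJ)/def2-SVP in the gas phase is 55.7 kcal/mol above the minimum at the reactant end of the path, with C4-C8 at 1.84 Å (bond order 0.24), C3-O9 at 2.52 Å (0.07).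

Next we go on to the top of the profile and ask the same three things of the molecule there. As to its place, the transition state lies at 59% of the stretch of the path in which the bonds change. In the calculation, at 59% of the stretch of the path in which the bonds change the electronic energy at B3LYP-D3(BJ)/def2-SVP in the gas phase is 76.7 kcal/mol above the minimum at the reactant end of the path, with C4-C8 at 1.56 Å (bond order 0.73), C3-O9 at 2.23 Å (0.28). Which of the two new bonds has come further at this point? The calculation gives that at the transition state, C3-O9 is less advanced than C4-C8.

Is there any stop along the way, any intermediate we have to draw between our two structures? According to the calculation, the path runs in one stage.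

That leaves the height itself. For the path we have just walked the calculation gives a 76.7 kcal/mol barrier in electronic energy above the minimum at the reactant end of the path at B3LYP-D3(BJ)/def2-SVP in the gas phase. On the same geometries the calculation gives a 75.2 kcal/mol barrier in electronic energy above the minimum at the reactant end of the path at ωB97M-V/def2-TZVP//B3LYP-D3(BJ)/def2-SVP in the gas phase.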